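The bonds that have to be made and broken are read from the labelled reaction `C/[N:7]=[CH:1]/[CH-:2][N+:9]#[C:8]c1ccc(Cl)cc1>>C[n:7]1[cH:1][cH:2][n:9][c:8]1-c1ccc(Cl)cc1`. As drawn, from left to right, this step is a ring closure of a C-imidoyl nitrile ylide to an imidazole. C8-N7 is the one new bond, and no bond is broken. The reactant is an open chain. A methyl group sits on N7, which is doubly bonded to C1. C1 carries one hydrogen and is singly bonded to C2, which carries one hydrogen and the formal negative charge. C2 is joined to N9, which bears the formal positive charge and is triply bonded to C8. C8 carries a phenyl group with a chlorine atom para to the point of attachment. The product is a neutral imidazole, whose ring of five atoms runs N7, C1, C2, N9, C8. Written with localised bonds, it shows three further changes: C1-N7 drops to a single bond, C2-C1 rises to a double bond, and C8-N9 passes from a triple to a double bond. In this product, N7 has three neighbours: the methyl carbon, C1 and C8. C8 likewise has three: N7, N9 and the phenyl carbon. The level is B3LYP-D3(BJ)/def2-SVP throughout, and the kind of energy is electronic; a barrier is counted from the reactant at its lowest located minimum; a solvent model enters by single points alone, on the geometries optimised in the gas phase. The barrier of this step is 2.1 kcal/mol in the gas phase, 2.5 kcal/mol in a conductor-like polarizable continuum model of toluene: a change of +0.4 kcal/mol. With 64 steps of this class counted, the same change of medium shifts the barrier by +0.5 kcal/mol in the median, and by +0.2 kcal/mol to +0.8 kcal/mol in eight of ten; this step is one of the counted; it lies within that span. Should a further step of the class come up, the barrier in the gas phase plus 0.5 kcal/mol serves as the estimate of the one in the conductor-like model of toluene, in most cases within 0.3 kcal/mol, the farthest that the span runs from its median; such a margin leaves the continuum model's own error aside; at 0.3 kcal/mol the margin is over half of the median's 0.5 kcal/mol: the rule says which way the barrier shifts rather than how far. This step's barrier by the rule is 2.1 kcal/mol plus 0.5 kcal/mol, which is 2.6 kcal/mol, while the conductor-like model of toluene gives 2.5 kcal/mol, and that leaves 0.1 kcal/mol, inside the margin; the barrier in the gas phase, left as it is, lies 0.4 kcal/mol from the value computed in the conductor-like model of toluene.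

How often such an estimate holds was counted on some computed cases of the class; for further cases it may hold less often.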